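The step is drawn as `[CH:9](=[CH:8]\c1cnc(C(C)(C)C)cc1)/C(Nc1ccc2c(OCCO2)c1)=O.[cH:6]1[cH:1][cH:3]o[cH:4]1>>[C@H:9]1([C@@H:4]2O[C@@H:3]([CH:1]=[CH:6]2)[C@H:8]1c1cnc(cc1)C(C)(C)C)C(=O)Nc1cc2c(OCCO2)cc1`. On the alkene of the substrate, C8 carries a pyridine ring with a tert-butyl group. C9 carries the amide carbonyl, and the amide nitrogen bears a benzene ring fused to a ring with two oxygens. In the furan, C3 and C4 are the carbons bonded to the ring oxygen, while C1 and C6 lie between them.

Which bonds change? C8-C3 and C9-C4 form as new bonds. C8-C9, C3-C1 and C6-C4 each drop to a single bond, and C1-C6 rises to a double bond. In the product the furan oxygen bridges C3 and C4.

Read left to right, the step is a Diels-Alder reaction.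

What should the structures suggest? The forecaster had the structures, the changing bonds, the method and what was asked, but no number. The forecaster judged the furan a poor partner because it would have to give up its aromatic stabilisation. It thought the amide carbonyl a weaker acceptor than an ester or ketone. The forecaster concluded that both features would push the barrier up.

The forecaster reasoned that the amide would polarise the alkene and make C8 the more electrophilic end. It expected C8 to bond first to C3, the nucleophilic alpha position of the furan. The forecaster expected C8-C3 to be clearly shorter than C9-C4 at the saddle point. Both energies and geometries were computed with a neural network potential named OrbMol v2. The potential was fitted to ωB97M-V with def2-TZVPD. A small network taught on like steps at the potential's target DFT level corrected both geometries and energies.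

How far apart are the reacting carbons? The optimised structure has 2.06 Å for C8-C3 and 2.15 Å for C9-C4 in the transition structure. The guess of 2.07 Å for C8-C3 turned out 0.01 Å too long. For the second new bond, the guess of 2.37 Å for C9-C4 turned out 0.22 Å too long. The product has C8-C3 measuring 1.57 Å at the path's product end and C9-C4 measuring 1.57 Å in the path's last minimum.

How much bonding does the transition state hold? Charges and Wiberg bond orders were computed with GFN2-xTB. The two new bonds show a C8-C3 bond order of 0.39 at the transition state and a C9-C4 bond order of 0.35. The alkene shows a C8-C9 bond order of 1.39. The furan ring shows a C3-C1 bond order of 1.28, a C1-C6 bond order of 1.57 and a C6-C4 bond order of 1.30.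

Which partner gives up charge? The furan has given up electron density at the saddle point, and the substrate has taken up electron density at the transition state.

What is the barrier? The zero is the two partners' complex, in gas-phase electronic energy. The calculation arrives at a 27.6 kcal/mol barrier. The blind forecast of 27.0 kcal/mol for the barrier was 0.6 kcal/mol too low. The start is one located arrangement of the partners, in one conformer, which need not be the lowest.

Where does the step stand on the product side? The calculation puts it at a -2.6 kcal/mol reaction energy from start to end of the path. The carbonyl group on the alkene lies away from the diene (exo), and the other approach is not told here.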